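Question: for the ring closure `[CH:4]#[N+:8][NH-:5].CC(=O)N(C)[C:2](C)=[CH2:1]>>CC(=O)N(C)[C@@:2]1(C)[NH:5][N:8]=[CH:4][CH2:1]1`, say where on the path the transition state lies, how high the barrier is, and in which order the two new bonds are made.

Start with what the drawn structures show. The three-atom partner `[CH:4]#[N+:8][NH-:5]` is a chain in which C4 carries one hydrogen and is triply bonded to N8. N8 bears the formal positive charge. N5, at the other end, carries one hydrogen and the formal negative charge. The alkene partner `CC(=O)N(C)[C:2](C)=[CH2:1]` has an unsubstituted methylene end, C1, and a disubstituted carbon, C2. On C2 sit a methyl group and the nitrogen of an amide, and that nitrogen bears a methyl group and an acetyl group of its own.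

In the product `CC(=O)N(C)[C@@:2]1(C)[NH:5][N:8]=[CH:4][CH2:1]1` a new bond C4-C1 forms and a new bond N5-C2 forms, so a five-membered ring closes. C2 becomes a stereocentre joined to four different groups. As drawn, C1-C2 drops to a single bond and the triple bond C4-N8 becomes a double bond. The reacting atoms C1, C2, N5, N8 and C4 make up a ring of five atoms at the transition state.

Three things are open. Where does the top of the path lie? How high is it? Which of the two new bonds has come further there?

Two conventions are needed for the answer. On bonding, the bond orders are of Wiberg's kind, in the IAO basis and the charges are IAO charges. On energies, unless something else is named, an energy here is an electronic energy at B3LYP-D3(BJ)/def2-SVP in the gas phase, and a barrier is counted from the complex of the two partners.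

Now follow the path from the reactant end and look at the two gaps that have to close, the one at the methylene end and the one at the substituted carbon. According to the calculation, at 21% of the stretch of the path in which the bonds change the electronic energy at B3LYP-D3(BJ)/def2-SVP in the gas phase is 10.0 kcal/mol above the complex of the two partners, with C4-C1 at 2.17 Å (bond order 0.32), N5-C2 at 2.76 Å (0.12). This point is the top of the path, and the climb to it comes out as a 10.0 kcal/mol barrier in electronic energy above the complex of the two partners at B3LYP-D3(BJ)/def2-SVP in the gas phase. A single-point energy on the same geometry yields a 13.3 kcal/mol barrier in electronic energy above the complex of the two partners at ωB97M-V/def2-TZVP//B3LYP-D3(BJ)/def2-SVP in the gas phase.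

That leaves the question of sequence, to be judged over the whole stretch and from the bond orders of both contacts. In the computed profile along the path N5-C2 lags behind C4-C1.

What remains to look at is the product end, where the ring is drawn closed and the contact of interest is the one between the nitrogen and the carbon that bears the amide. There, at 97% of the stretch of the path in which the bonds change the electronic energy at B3LYP-D3(BJ)/def2-SVP in the gas phase is 44.0 kcal/mol below the complex of the two partners, with C4-C1 at 1.51 Å (bond order 1.01), N5-C2 at 1.68 Å (0.85).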